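A: The forecaster could see the structures, the bonds that change, the level, the medium and the question. Every number of the calculation lay out of its sight.

B: Then start with what it had in front of it. What is the reaction?

A: As drawn, it is `C[C:9]([CH3:8])=[CH:5]/[C:3](C)=[N:6]/c1ccco1>>C[C:9](=[CH2:8])/[CH:5]=[C:3](/C)[NH:6]c1ccco1`.

B: Walk me along the chain. Which atoms are joined to which?

A: H8 is bonded to the methyl carbon C8, and C8 is bonded to C9. C9 carries a second methyl group and is double-bonded to C5. C5 is joined to C3, which carries a methyl group of its own. C3 is double-bonded to N6, and N6 bears the furan ring.

B: And what changes on the way to the right-hand side?

A: The H8-C8 bond breaks and the H8-N6 bond forms. Along the chain, C8-C9 rises to a double bond and C9-C5 drops to a single bond. C5-C3 rises to a double bond and C3-N6 drops to a single bond.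

B: What name does the step go by?

A: As drawn, from left to right, this step is a [1,5] sigmatropic shift of hydrogen from a methyl group, cis to the imine carbon and facing the lone pair of nitrogen, to the nitrogen of a 1-azadiene, giving a dienamine.

B: How did the forecaster reason toward a height for the barrier?

A: The forecaster reasoned that the chain would have to fold into a ring around a shared hydrogen. It thought such a shift would be costly. It judged that the methyl groups and the furyl group would do little to the migrating hydrogen. It thought nitrogen a somewhat better hydrogen acceptor than carbon, and it expected a small saving from that. It guessed a single figure for the barrier from this reasoning.

B: And the look of the saddle point?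

A: The forecaster reasoned that product and reactant should be about equally stable. It concluded that the transition state should be central, with the hydrogen near the midpoint. It guessed one stretched distance for H8-C8 and another for H8-N6.

B: Now the calculation. What sort of saddle point does it locate?

A: The optimised structure has a single imaginary frequency of 1742i cm-1. The path has a single stage.

B: Take the breaking bond. What are its distances?

A: The path begins with an H8-C8 distance of 1.10 Å at the reactant end of the path, and the saddle point has an H8-C8 distance of 1.41 Å at the transition state. The forecast of 1.40 Å for H8-C8 turned out 0.01 Å too short, which counts as a hit.

B: And the new bond?

A: The path closes with an H8-N6 distance of 1.02 Å at the product end of the path, and the saddle point has an H8-N6 distance of 1.30 Å at the transition state. The forecast of 1.33 Å for H8-N6 turned out 0.03 Å too long, which counts as a hit.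

B: Distances alone leave the electrons out. What measure do you take next?

A: By bond order is meant the Wiberg bond order in the IAO basis, by charge the IAO charge, at B3LYP-D3(BJ)/def2-SVP. The saddle point carries a bond order of 0.45 for H8-N6 at the transition state and a bond order of 0.43 for H8-C8. Along the chain, the calculation has a bond order of 1.34 for C8-C9 and a bond order of 1.37 for C5-C3. The other two chain bonds show a bond order of 1.41 for C9-C5 and a bond order of 1.39 for C3-N6.

B: How far has each bond come, then?

A: H8-N6 has covered 51% of the way to its product bond order, and H8-C8 has covered 56% of the way to its product bond order. The two forming and breaking bonds have made 53% of their change in bond order on average. H8-C8 and H8-N6 are about equally far along at the transition state. H8-N6 makes up 52% of the stretching of the two forming and breaking bonds in the imaginary mode, and H8-C8 makes up 48% of the stretching of the two forming and breaking bonds in the imaginary mode. The blind forecast that the transition state would be central holds: the transition state is central.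

B: What do the atoms at the two ends of the breaking bond carry?

A: The reactant has a charge of 0.16 e on H8 at the reactant end of the path, and the saddle point has a charge of 0.22 e on H8 at the transition state. For the carbon, the reactant has a charge of -0.39 e on C8 at the reactant end of the path, and the saddle point has a charge of -0.47 e on C8 at the transition state.

B: That leaves the energy. Where do the two ends of the step lie?

A: What follows is electronic energy at PBE0-D3(BJ)/def2-SVP on geometries from B3LYP-D3(BJ)/def2-SVP in the gas phase, with each barrier counted from the reactant at its lowest located minimum, wherever nothing else is named. The calculation puts the step at a reaction energy that comes to 6.4 kcal/mol between the reactant and the product, each at its lowest located minimum, in electronic energy at PBE0-D3(BJ)/def2-SVP//B3LYP-D3(BJ)/def2-SVP in the gas phase. At this level, the product lies further above the reactant than the forecast of about equal stability implied.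

B: Does a polar medium touch the barrier?

A: At B3LYP-D3(BJ)/def2-SVP, in electronic energy, the SMD (solvation model based on density) continuum model of acetonitrile in place of the gas phase moves the barrier, counted from the reactant at its lowest located minimum, by 0.4 kcal/mol: the two values count as about the same.

B: And how high is the barrier across the functionals?

A: Keeping the structures of the saddle point and of the minima on both sides as B3LYP-D3(BJ)/def2-SVP gave them, the barrier in electronic energy above the reactant at its lowest located minimum in the gas phase is 27.2 kcal/mol at B3LYP-D3(BJ)/def2-SVP, 28.8 kcal/mol at M06-2X/6-311+G(d,p), 31.5 kcal/mol at M06-2X/6-31G(d), 25.8 kcal/mol at PBE0-D3(BJ)/def2-TZVP and 25.0 kcal/mol at PBE0-D3(BJ)/def2-SVP. The blind forecast of 33.0 kcal/mol for the barrier in electronic energy above the reactant at its lowest located minimum at PBE0-D3(BJ)/def2-SVP//B3LYP-D3(BJ)/def2-SVP in the gas phase turned out 8.0 kcal/mol too high.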